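`N#C[c:8]1[cH:2][cH:3]o[cH:4]1.c1coc([CH:6]=[S:1])n1`

The bonds to be made are C4-C6 and C3-S1, and the whole change stands in `N#C[c:8]1[cH:2][cH:3]o[cH:4]1.c1coc([CH:6]=[S:1])n1>>N#C[C:8]1=[CH:2][C@@H:3]2O[C@H:4]1[C@@H:6](c1ncco1)[S:1]2`. As drawn, from left to right, this step is a hetero-Diels-Alder reaction of a diene with a thiocarbonyl compound. Partner A is `N#C[c:8]1[cH:2][cH:3]o[cH:4]1`, which bears C2, C3, C4 and C8, and partner B is `[S:1]=[CH:6]c1ncco1`, which bears S1 and C6.

Read off the drawing, C6-S1 drops to a single bond. In the five-membered ring of partner A, C4-C8 and C2-C3 each drop to a single bond, while C8-C2 rises to a double bond. The ring oxygen stays bonded to C3 and C4, the two carbons that each receive a new bond. The cyano group stands on C8, next to C4, and the oxazole ring stands on C6.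

What needs asking from here? How far have the two new bonds come at the saddle point? Does anything lie between the two sides? Which partner gives up electrons, and how high is the climb?

Start with the geometry. The saddle point, with a single imaginary frequency of 433i cm-1, has lengths of 2.05 Å for C4-C6 and 2.39 Å for C3-S1 at the transition state. The finished ring has C4-C6 measuring 1.58 Å at the product end of the path and C3-S1 measuring 1.91 Å. How much bonding do those distances stand for? By bond order is meant the Wiberg bond order in the IAO basis, by charge the IAO charge, at B3LYP-D3(BJ)/def2-SVP. The bond order of C4-C6 at the transition state, 0.48, is larger than that of C3-S1, 0.41. What share of the journey is that for each bond? C4-C6 has covered 50% of the way to its product bond order at the transition state, and C3-S1 has covered 45% of the way to its product bond order. As one figure for the pair, the two forming bonds have made 48% of their change in bond order on average, with a synchronicity of 0.95 at the transition state.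

And the bonds already in place, where do they stand at this point? The thiocarbonyl unit has a C6-S1 bond order of 1.36 at the transition state. In the other ring, the calculation has a C8-C2 bond order of 1.47 and a C2-C3 bond order of 1.28.

Is there a stop along the way? The path runs in one stage, and the saddle point is central.

Electrons next: which partner gives them, and how many? Partner A has given up 0.18 e of charge at the transition state, and partner B has taken up 0.18 e of charge at the transition state.

Only now is the height worth asking about. The level is PBE0-D3(BJ)/def2-SVP//B3LYP-D3(BJ)/def2-SVP in the gas phase, the energies are given in electronic energy with zero-point energy and a barrier is counted from the separated molecules, unless something else is named. The path computed for this step runs through the exo saddle point, though the endo one is lower in energy. How high is the pass? The calculation gives a barrier of 3.9 kcal/mol above the separated molecules, in electronic energy with zero-point energy at PBE0-D3(BJ)/def2-SVP//B3LYP-D3(BJ)/def2-SVP in the gas phase. And where does the step end? It ends at a reaction energy of -14.2 kcal/mol between the separate, relaxed molecules of the two sides, in electronic energy with zero-point energy at PBE0-D3(BJ)/def2-SVP//B3LYP-D3(BJ)/def2-SVP in the gas phase.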